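In the step `FC(F)(F)O/[CH:3]=[CH:9]/COC/[CH:2]=[CH:6]/[CH:8]=[CH2:5]>>FC(F)(F)O[C@H:3]1[CH2:5][CH:8]=[CH:6][C@H:2]2COC[C@@H:9]21`, a trifluoromethoxy group sits through its oxygen on C3, C3 is double-bonded to C9, and C5 is a terminal methylene group double-bonded to C8. As drawn, from left to right, this step is an intramolecular Diels-Alder reaction. The reactant `[CH2:5]=[CH:8]/[CH:6]=[CH:2]/COC/[CH:9]=[CH:3]/OC(F)(F)F` is a single open chain. C9 bears a methylene group, and an ether oxygen links this to a second methylene group on C2. From C2 the chain continues as a diene: C2 is double-bonded to C6, C6 is singly bonded to C8, and C8 carries the double bond to C5. The product `FC(F)(F)O[C@H:3]1[CH2:5][CH:8]=[CH:6][C@H:2]2COC[C@H:9]12` is a bicycle, with a six-membered carbocycle fused to a five-membered ring that holds the ether oxygen. Two bonds are new on the product side: C5-C3 forms, and C2-C9 forms. None of the reactant's bonds is gone. C3-C9 drops to a single bond, as do C6-C2 and C5-C8, while C8-C6 rises to a double bond. C2 and C9 are the fusion atoms. The trifluoromethoxy group stays on C3, which now has C5 and C9 as its ring neighbours. The geometries come from B3LYP-D3(BJ)/def2-SVP and stay the same at both levels; all energies are electronic energies in the gas phase; by reaction energy is meant the difference between the reactant and the product, each at its lowest located minimum. This step's reaction energy is -34.6 kcal/mol at M06-2X/def2-TZVP and -38.5 kcal/mol at ωB97M-V/def2-TZVP; that is a shift of -3.9 kcal/mol. In this class, with 360 steps counted, the shift has its median at -3.2 kcal/mol; -4.0 kcal/mol to -2.5 kcal/mol holds eight of ten; this step, one of those counted, lies inside that span. As to a further step of the class, take 3.2 kcal/mol off the value at M06-2X/def2-TZVP, and the result estimates its reaction energy at ωB97M-V/def2-TZVP, with a margin of 0.8 kcal/mol, that span's farthest reach from its median; such a margin covers the move from one level to the other and says nothing of the error left at the second. This step by the rule: -34.6 kcal/mol less 3.2 kcal/mol comes to -37.8 kcal/mol; the calculation at ωB97M-V/def2-TZVP has -38.5 kcal/mol, 0.7 kcal/mol away, inside the margin.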